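Let us put the reaction on the board and look at it the way the forecaster did, with nothing but the drawing: `[H]/N=[CH:2]\[C:3](N)=[N:6]/[OH:9]>>N[C:3]#[N:6].[H]/N=[CH:2]\[OH:9]`.

The forecaster thought at once of a concerted four-center fragmentation. Let us read the drawing before we follow that thought. C3 carries an amino group and is joined to C2 on one side and to N6 on the other. C2 is the carbon of an imine, N6 is doubly bonded to C3, and O9 sits on N6 as a hydroxyl group. On the right of the arrow there are two molecules. One holds C3 and N6 in a nitrile with the amino group still on C3, and the other has O9 on C2. So O9 has to travel from N6 to C2. C2-O9 forms, C3-C2 breaks, O9-N6 breaks, and C3-N6 rises to a triple bond. The reacting atoms C2, C3, N6 and O9 make a ring of four atoms.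

How hard should that be? The forecaster argued that overlap in such a ring should be poor. It reasoned that the oxygen would have to bridge two centers while a single bond is cleaved. Several things should soften this. The forecaster thought that the weak nitrogen-oxygen bond should stretch easily. It also reasoned that the amino group should donate into the developing nitrile. The forecaster expected the products to lie under the reactant in energy, so the transition state should not come late. From all this the forecaster concluded that the barrier should sit in the range of similar unimolecular migrations with fragmentation. The forecaster pictured O9 roughly midway between its old and new partners. The forecaster assumed that C3-C2 would be clearly stretched at that point. Both breaking bonds should progress while the new bond is only partly made, and the forecaster concluded that the transition state would be central.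

Now to the calculation, which locates a saddle point with a single imaginary frequency of 709i cm-1. We start at the oxygen's new partner. The path ends with C2-O9 measuring 1.34 Å at the product end of the path, and the transition state has C2-O9 measuring 1.64 Å at the transition state. The forecast of 2.00 Å for C2-O9 is 0.36 Å longer than the calculated value.

Next the link between the two carbons. The reactant end of the path has C3-C2 measuring 1.49 Å at the reactant end of the path, and the transition state has C3-C2 measuring 1.60 Å at the transition state. The forecast of 1.90 Å for C3-C2 is 0.30 Å longer than the calculated value.

The third bond on our list is the one to the oxygen's old partner, with O9-N6 measuring 1.39 Å at the reactant end of the path and O9-N6 measuring 1.93 Å at the transition state.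

How high is the climb to this geometry? Barriers are counted from the minimum at the reactant end of the path; unless something else is named they are given in electronic energy, in the gas phase, at ωB97M-V/def2-TZVP//B3LYP-D3(BJ)/def2-SVP. On the geometries optimised at B3LYP-D3(BJ)/def2-SVP, the saddle point's and those of the minima on both sides, the barrier in electronic energy above the minimum at the reactant end of the path in the gas phase comes to 60.6 kcal/mol at B3LYP-D3(BJ)/def2-SVP, 68.8 kcal/mol at M06-2X/def2-TZVP and 64.8 kcal/mol at ωB97M-V/def2-TZVP. The blind forecast of 43.0 kcal/mol for the barrier in electronic energy above the minimum at the reactant end of the path at ωB97M-V/def2-TZVP//B3LYP-D3(BJ)/def2-SVP in the gas phase lies 21.8 kcal/mol under the calculated value.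

Now the bonding itself. The bond orders are of Wiberg's kind, in the IAO basis and the charges are IAO charges, at B3LYP-D3(BJ)/def2-SVP. At the saddle point we count a bond order of 0.61 for C2-O9 at the transition state, a bond order of 0.77 for C3-C2 and a bond order of 0.51 for O9-N6, and the nitrile bond shows a bond order of 1.82 for C3-N6. Let us set two of these side by side: the bond order of C3-C2 at the transition state, 0.77, is larger than that of O9-N6, 0.51.

What about the charges on the two ends of the new bond? The carbon has 0.01 e on C2 at the reactant end of the path and 0.16 e on C2 at the transition state. The oxygen has -0.42 e on O9 at the reactant end of the path and -0.44 e on O9 at the transition state.

What is moving in the reaction coordinate? Of the stretching of the three forming and breaking bonds in the imaginary mode, C2-O9 makes up 49%. Of the stretching of the three forming and breaking bonds in the imaginary mode, O9-N6 makes up 40%. Of the stretching of the three forming and breaking bonds in the imaginary mode, C3-C2 makes up 12%.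

Let us follow the sequence along the path. Along the path C2-O9 changes before C3-C2, and along the path O9-N6 changes before C3-C2. Along the path the bonds change in one stage.

That leaves the question of how far each bond has come. C2-O9 has made 54% of its change in bond order at the transition state. O9-N6 has made 51% of its change in bond order. C3-C2 has made 24% of its change in bond order. On average the three forming and breaking bonds stand at 43% of their change in bond order. The blind forecast that the transition state would be central holds: this is a central transition state.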